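The methoxymethyl member: `Br[C:4]([CH:9]=[CH2:2])=[CH2:1].COC[CH:3]=[O:6]>>COC[C@H:3]1[CH2:2][CH:9]=[C:4](Br)[CH2:1][O:6]1`. The cyclopropyl member: `Br[C:4]([CH:9]=[CH2:2])=[CH2:1].C1CC1[CH:3]=[O:6]>>Br[C:4]1=[CH:9][CH2:2][C@H:3](C2CC2)[O:6][CH2:1]1`. One class holds both reactions shown: taken from left to right as drawn, either one is a hetero-Diels-Alder reaction of a diene with a heterodienophile.

Both reactions start from the same diene, a four-carbon chain with double bonds between C1 and C4 and between C9 and C2, and with bromine on C4. Its partner on the left-hand side is in both cases an aldehyde, with C3 doubly bonded to O6. On the right-hand side of each reaction stands a single molecule, a six-membered ring running through O6, C1, C4, C9, C2 and C3. Two bonds form and close this ring: C2-C3 and C1-O6. No bond breaks outright. C3-O6, C4-C1 and C2-C9 each drop to a single bond, and C9-C4 rises to a double bond. The one group changed is the substituent on C3: a methoxymethyl group in the methoxymethyl member, a cyclopropyl group in the cyclopropyl member. On both sides of each reaction that group is attached directly to C3, an atom whose bonds change. On the left-hand side C3 is the aldehyde carbon; on the right-hand side it is the ring carbon that carries O6 and the new bond to C2.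

Either member's reaction energy is a difference between the separate, relaxed molecules of the two sides: right-hand side less left-hand side; a difference of 1.0 kcal/mol or less is too close to call; above that, the lower reaction energy is the more negative or less positive one; structures are not part of the comparison: reactants and products are those optimised at B3LYP-D3(BJ)/def2-SVP for both levels; what is compared throughout is the electronic reaction energy in the gas phase. At M06-2X/def2-TZVP the reaction energy of the methoxymethyl member is -31.4 kcal/mol and that of the cyclopropyl member -25.5 kcal/mol; the difference comes to 5.9 kcal/mol, and the lower value belongs to the methoxymethyl member. At ωB97M-V/def2-TZVP the methoxymethyl member shows a reaction energy of -30.8 kcal/mol, the cyclopropyl member one of -25.5 kcal/mol: the methoxymethyl member is lower in reaction energy by 5.3 kcal/mol. Run the cyclopropyl member's reaction forwards and the methoxymethyl member's backwards, on paper: the energy of that exchange is the cyclopropyl member's reaction energy less the methoxymethyl member's. The methoxymethyl member's reaction energy shifts by +0.6 kcal/mol between M06-2X/def2-TZVP and ωB97M-V/def2-TZVP; the cyclopropyl member's shifts by 0.0 kcal/mol; the difference was +5.9 kcal/mol and becomes +5.3 kcal/mol: a change of 0.6 kcal/mol. In this class, where 527 pairs of 530 reactions are counted, a pair's difference changes by a median of 0.2 kcal/mol, against 0.7 kcal/mol for a reaction energy alone, both as sizes; in eight pairs out of ten the change is 0.5 kcal/mol or less; a lower member can be named at M06-2X/def2-TZVP in 373 pairs: at ωB97M-V/def2-TZVP the same member is lower in 354, the other in none, and the call is too close in 19; that count includes this pair. If the pair is a new one of this class, the difference at ωB97M-V/def2-TZVP can be put equal to the one at M06-2X/def2-TZVP, a rule that is off by 0.5 kcal/mol or less eight times out of ten; the ranking is kept in 354 of 373 ranked pairs; one reaction energy alone shifts by 0.7 kcal/mol in the median, at least double the 0.2 kcal/mol of a difference; the accuracy of either level is not what these counts test. Carried over unchanged, this pair's difference would be off by 0.6 kcal/mol, outside the 0.5 kcal/mol allowed; and the methoxymethyl member keeps the lower reaction energy from M06-2X/def2-TZVP to ωB97M-V/def2-TZVP.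

How often such an estimate holds was counted on some computed cases of the class; for further cases it may hold less often.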